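Question: for the rearrangement `C=C1N[C:3](=C)[CH:5]1[CH2:9][CH:6]=O>>C=C(N[C:3](=C)[CH:6]=O)[CH:5]=[CH2:9]`, which bonds change, what does the transition state look like, and how high is the barrier?

The reactant `C=C1N[C:3](=C)[CH:5]1[CH2:9][CH:6]=O` is a four-membered ring holding one nitrogen. C3 is a ring carbon bonded to that nitrogen, to an exocyclic methylene group and to C5. C5 is the ring carbon that bears the side chain, made up of the methylene carbon C9 and the formyl carbon C6. In the product `[CH2:9]=[CH:5]C(=C)N[C:3](=C)[CH:6]=O` the ring is open. C3-C5 breaks, C6-C9 breaks, and C3-C6 forms, so the formyl group sits on C3 in the product. C5-C9 rises to a double bond and becomes a vinyl group. The four reacting atoms C3, C5, C9 and C6 form a ring of four atoms at the transition state.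

What would one expect from the structures alone? The forecaster reasoned that the nitrogen next to C3 would stabilise the electron deficiency developing at C3 as C3-C5 stretches. It reasoned that opening the small ring should help this cleavage at once. The forecaster thought that C6-C9 has no such help, so C3-C5 was expected to be greatly stretched and C6-C9 only moderately stretched. The forecaster judged that reorganising four atoms at once in a small cyclic array should be costly, even with a product expected to be the more stable side.

The energies are electronic energies at B3LYP-D3/TZVP in the gas phase, each side as the set optimised it: the energies and the saddle point come from the RGD1 data set, which assigned the saddle point to this reaction with a trained classifier and reports no path followed from it at a DFT level. Ours are the bond orders (Wiberg, IAO basis) and the IAO charges, at B3LYP-D3(BJ)/def2-SVP on the set's geometries.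

The calculated saddle point has lengths of 1.91 Å for C3-C6 and 2.13 Å for C3-C5 and 1.71 Å for C6-C9 at the transition state. On the ring bond: the forecast of 2.25 Å for C3-C5 is 0.12 Å longer than the calculated value and counts as a hit. On the side-chain bond: the forecast of 1.95 Å for C6-C9 is 0.24 Å longer than the calculated value. How far has each bond come? In terms of bond order, C3-C5 has made 69% of its change in bond order, and C6-C9 has made 31% of its change in bond order. For the new bond, C3-C6 has made 50% of its change in bond order. On the two breaking bonds: the blind forecast that C3-C5 would be further along than C6-C9 at the transition state holds: at the transition state, C3-C5 is further along than C6-C9. The fourth edge of the ring shows a bond order of 1.20 for C5-C9 at the transition state. Where does the saddle point stand between the two sides? By the bond orders, the transition state is central.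

Now the energies. The calculation gives a 69.2 kcal/mol barrier above the reactant. On this height: the blind forecast of 42.0 kcal/mol for the barrier lies 27.2 kcal/mol under the calculated value. Comparing the two sides, the calculation gives a -10.5 kcal/mol reaction energy. For the back reaction the calculation gives a reverse barrier above the product that comes to 79.7 kcal/mol.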